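The dipole `CC/[CH:1]=[N+:2](/C)[CH2-:9]` has an ethyl group on C1, a methyl group and the formal positive charge on N2, and a bare methylene end with the formal negative charge at C9. The alkene `C/[CH:4]=[CH:5]/CC#N` has a methyl group on C4 and a cyanomethyl group on C5, so its cyano group stands one carbon away from the double bond. The whole step reads `CC/[CH:1]=[N+:2](/C)[CH2-:9].C/[CH:4]=[CH:5]/CC#N>>CC[C@@H:1]1[N:2](C)[CH2:9][C@H:5](CC#N)[C@H:4]1C`. C1-C4 and C9-C5 form, C1-N2 and C4-C5 drop to single bonds, and the drawn product holds a ring of five atoms.

The step drawn here, read from left to right, is a 1,3-dipolar cycloaddition of an azomethine ylide to an alkene.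

The forecaster judged the ylide highly reactive because no carbonyl or aryl group would spread the charge at C9. It reasoned that a cyano group one carbon removed would exert only a mild pull on the alkene. The forecaster expected the barrier to depend mostly on the ylide's own reactivity and on the distortion of the two alkene carbons. The forecaster reasoned that two strong carbon-carbon single bonds would replace one carbon-carbon pi bond and the weak ylide pi system. It concluded that the reaction energy should be negative.

How high is the climb? Unless something else is named, an energy here is an electronic energy at ωB97M-V/def2-TZVP on geometries from B3LYP-D3(BJ)/def2-SVP in the gas phase and a barrier is counted from the separated molecules. For the saddle point of this step the calculation finds a barrier of 2.4 kcal/mol at ωB97M-V/def2-TZVP//B3LYP-D3(BJ)/def2-SVP in the gas phase, in electronic energy, above the separated molecules. The blind forecast of 9.0 kcal/mol for the barrier in electronic energy above the separated molecules at ωB97M-V/def2-TZVP//B3LYP-D3(BJ)/def2-SVP in the gas phase proved 6.6 kcal/mol too high.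

The first correction brings a barrier of 4.6 kcal/mol at ωB97M-V/def2-TZVP//B3LYP-D3(BJ)/def2-SVP in the gas phase, in electronic energy with zero-point energy, above the separated molecules. Enthalpy comes next, with a barrier of 3.8 kcal/mol at ωB97M-V/def2-TZVP//B3LYP-D3(BJ)/def2-SVP in the gas phase, in enthalpy, above the separated molecules.

The free energy of activation is the difference in free energy between the saddle point and its starting state, the quantity that fixes the rate constant of a step.

Its plain form here is a barrier of 18.1 kcal/mol at ωB97M-V/def2-TZVP//B3LYP-D3(BJ)/def2-SVP in the gas phase, in free energy (harmonic, 1 atm), above the separated molecules. Treating the low modes differently gives a barrier of 18.6 kcal/mol at ωB97M-V/def2-TZVP//B3LYP-D3(BJ)/def2-SVP in the gas phase, in free energy (low modes after Grimme, 1 atm), above the separated molecules. Changing the standard state instead brings a barrier of 16.2 kcal/mol at ωB97M-V/def2-TZVP//B3LYP-D3(BJ)/def2-SVP in the gas phase, in free energy (harmonic, 1 M), above the separated molecules. With both changes in place the step shows a barrier of 16.8 kcal/mol at ωB97M-V/def2-TZVP//B3LYP-D3(BJ)/def2-SVP in the gas phase, in free energy (low modes after Grimme, 1 M), above the separated molecules.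

The count can also begin at the complex that the two partners form on their way in. From that zero the calculation has a barrier of 7.3 kcal/mol at ωB97M-V/def2-TZVP//B3LYP-D3(BJ)/def2-SVP in the gas phase, in electronic energy, above the complex of the two partners. The same zero carries a barrier of 10.0 kcal/mol at ωB97M-V/def2-TZVP//B3LYP-D3(BJ)/def2-SVP in the gas phase, in free energy (low modes after Grimme, 1 M), above the complex of the two partners.

Next comes the distance between the two zeros. Counted from the complex of the two partners the barrier in electronic energy at B3LYP-D3(BJ)/def2-SVP in the gas phase is 7.0 kcal/mol higher than counted from the separated molecules. The depth of the complex is no sharp number here: in a double-zeta basis close partners borrow each other's basis functions, and that lowers both the complex and the transition state by a few kcal/mol against the separated molecules.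

Now for where the step leads. The two sides show a reaction energy of -73.0 kcal/mol at ωB97M-V/def2-TZVP//B3LYP-D3(BJ)/def2-SVP in the gas phase, in electronic energy, between the separate, relaxed molecules of the two sides. The path has a reaction energy of -65.0 kcal/mol at ωB97M-V/def2-TZVP//B3LYP-D3(BJ)/def2-SVP in the gas phase, in electronic energy, between the minima at the two ends of the path. The geometry method gives a reaction energy of -58.4 kcal/mol at B3LYP-D3(BJ)/def2-SVP in the gas phase, in electronic energy, between the minima at the two ends of the path. The blind forecast of -55.0 kcal/mol for the reaction energy in electronic energy between the separate, relaxed molecules of the two sides at ωB97M-V/def2-TZVP//B3LYP-D3(BJ)/def2-SVP in the gas phase proved 18.0 kcal/mol too high.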